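Start with what sits on the reacting carbons in `C/[CH:8]=[CH:4]/CCC/[CH:3]=[CH:7]/[C:1](F)=[CH2:5]>>C[C@@H:8]1[CH2:5][C:1](F)=[CH:7][C@@H:3]2CCC[C@H:4]21`. C8 carries a methyl group and is double-bonded to C4. C4 carries no group of its own beyond a chain of three methylene groups, and that chain ties it to C3. C3 is double-bonded to C7, C7 is singly bonded to C1, and C1 carries a fluorine atom and is double-bonded to C5, a bare methylene end.

The step drawn here, read from left to right, is an intramolecular Diels-Alder reaction

Now read the product. Two bonds form, C5-C8 and C3-C4. C1-C7 rises to a double bond, while C5-C1, C7-C3 and C8-C4 each drop to a single bond. The atoms C8, C5, C1, C7, C3 and C4 now make a six-membered ring, and the old chain closes a five-membered ring on it. The fluorine ends up on the ring double bond, and the methyl group ends up on a ring carbon. The saddle point the calculation found has a trans ring fusion.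

That saddle point and the minima on both sides were optimised at B3LYP-D3(BJ)/def2-SVP, and every other level here is a single point on those geometries. How high is the barrier at the geometry's own level? What does each of the other levels give for this one saddle point? And how far does each result sit from the starting figure?

Unless the sentence names something else, read every energy as electronic energy at B3LYP-D3(BJ)/def2-SVP in the gas phase and every barrier as measured from the reactant at its lowest located minimum. The starting figure is a barrier that comes to 27.2 kcal/mol above the reactant at its lowest located minimum, in electronic energy at B3LYP-D3(BJ)/def2-SVP in the gas phase. The first single point brings a barrier that comes to 34.6 kcal/mol above the reactant at its lowest located minimum, in electronic energy at B3LYP/6-31G(d)//B3LYP-D3(BJ)/def2-SVP in the gas phase. Next stands a barrier that comes to 27.1 kcal/mol above the reactant at its lowest located minimum, in electronic energy at B3LYP-D3(BJ)/6-31G(d)//B3LYP-D3(BJ)/def2-SVP in the gas phase. The calculation then arrives at a barrier that comes to 29.2 kcal/mol above the reactant at its lowest located minimum, in electronic energy at M06-2X/6-31G(d)//B3LYP-D3(BJ)/def2-SVP in the gas phase. The remaining single point yields a barrier that comes to 31.6 kcal/mol above the reactant at its lowest located minimum, in electronic energy at ωB97M-V/def2-TZVP//B3LYP-D3(BJ)/def2-SVP in the gas phase.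

Now the other end of the path, the product with its two new rings. How does it stand against the open-chain reactant at each level? The starting figure here is a reaction energy of -31.2 kcal/mol between the reactant and the product, each at its lowest located minimum, in electronic energy at B3LYP-D3(BJ)/def2-SVP in the gas phase. The single points open with a reaction energy of -25.3 kcal/mol between the reactant and the product, each at its lowest located minimum, in electronic energy at B3LYP/6-31G(d)//B3LYP-D3(BJ)/def2-SVP in the gas phase. Next stands a reaction energy of -31.2 kcal/mol between the reactant and the product, each at its lowest located minimum, in electronic energy at B3LYP-D3(BJ)/6-31G(d)//B3LYP-D3(BJ)/def2-SVP in the gas phase. The calculation then arrives at a reaction energy of -37.2 kcal/mol between the reactant and the product, each at its lowest located minimum, in electronic energy at M06-2X/6-31G(d)//B3LYP-D3(BJ)/def2-SVP in the gas phase. The remaining single point yields a reaction energy of -35.2 kcal/mol between the reactant and the product, each at its lowest located minimum, in electronic energy at ωB97M-V/def2-TZVP//B3LYP-D3(BJ)/def2-SVP in the gas phase.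

Back to the barrier, which is the figure a chemist planning this step looks at. How far does each level stand from the geometry's own? The levels come in the order used above. To begin, in electronic energy in the gas phase, the change from B3LYP-D3(BJ)/def2-SVP to B3LYP/6-31G(d)//B3LYP-D3(BJ)/def2-SVP raises the barrier, counted from the reactant at its lowest located minimum, by 7.4 kcal/mol. Next, in electronic energy in the gas phase, the change from B3LYP-D3(BJ)/def2-SVP to B3LYP-D3(BJ)/6-31G(d)//B3LYP-D3(BJ)/def2-SVP moves the barrier, counted from the reactant at its lowest located minimum, by 0.1 kcal/mol: the two values count as about the same. Then, in electronic energy in the gas phase, the change from B3LYP-D3(BJ)/def2-SVP to M06-2X/6-31G(d)//B3LYP-D3(BJ)/def2-SVP raises the barrier, counted from the reactant at its lowest located minimum, by 2.0 kcal/mol. Finally, in electronic energy in the gas phase, the change from B3LYP-D3(BJ)/def2-SVP to ωB97M-V/def2-TZVP//B3LYP-D3(BJ)/def2-SVP raises the barrier, counted from the reactant at its lowest located minimum, by 4.4 kcal/mol.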